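Which bonds have to be made and broken in `C=[C:8](N)[CH2:2][C:5](N)=[O:6]>>C=[C:8](N)[O:6][C:5](N)=[CH2:2]`? C8-O6 has to be made and C2-C8 has to be broken: one bond of each kind.

Its class: steps of two public data sets, computed anew, in which bonds between the same elements form, break and change their order in the same pattern.

What is the reactant? `C=[C:8](N)[CH2:2][C:5](N)=[O:6]` is a primary amide with an open chain of four carbons, running from an unlabelled methylene end through C8 and C2 to C5. C5 is the carbonyl carbon: it carries O6 by a double bond, and an amino group and C2 by single bonds. C2 is a methylene carbon with two hydrogens, and it links C5 to C8. C8 carries an amino group, a single bond to C2 and a double bond to the methylene end. No ring is drawn, and the molecule has no formal charge.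

What happens at C8 and O6? C2-C8 breaks, and C8-O6 forms. The amino group on C8 and the double bond to its methylene end are drawn unchanged on both sides.

What becomes of the two bonds between these atoms? C2-C5 rises to a double bond. C5-O6 drops to a single bond. The amino group on C5 is drawn unchanged as well.

What is new in the product? `C=C(N)OC(=C)N` is an ether: an oxygen stands between two carbons, and each of these bears an amino group and a methylene end. The carbonyl group is gone.

How are the reacting atoms arranged at the saddle point? There, C2, C5, O6 and C8 form a ring of four atoms.

Geometries from B3LYP-D3(BJ)/def2-SVP; on them electronic energies in the gas phase, barriers from the minimum at the reactant end of the path.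

-0.1 kcal/mol: by so much this step's barrier moves from B3LYP/def2-SVP, 89.7 kcal/mol, to B3LYP-D3(BJ)/def2-SVP, 89.6 kcal/mol.

That move has a median of +0.3 kcal/mol in its class (241 steps computed alike) and runs from -0.4 kcal/mol to +0.7 kcal/mol in eight of ten: this step lies inside that span.

Between B3LYP/def2-SVP and B3LYP-D3(BJ)/def2-SVP the class's median move is small, +0.3 kcal/mol: on a next step of this class computed alike it is the allowance that counts: 0.7 kcal/mol around the barrier at B3LYP/def2-SVP with the median added, as in eight of ten or more of these steps.

For this step the sum is 90.0 kcal/mol and the barrier at B3LYP-D3(BJ)/def2-SVP 89.6 kcal/mol: 0.4 kcal/mol apart, within the allowance; without the median added the miss is 0.1 kcal/mol; this step is itself among the 241 steps counted.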